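`C[C:7]#[C:1]C.Brc1ccc([S:9][OH:2])cc1`

One position varies in this series, the group on S9, and five groups are tried there: 4-bromophenyl, methyl, 4-methoxyphenyl, 2-fluorophenyl and (trimethylsilyl)methyl. Before any number is worth asking for, one has to know what the five reactions have in common. The 4-bromophenyl member, as drawn, is `C[C:7]#[C:1]C.Brc1ccc([S:9][OH:2])cc1>>C/[CH:7]=[C:1](\C)[S@:9](c1ccc(Br)cc1)=[O:2]`. One molecule is the alkyne `C[C:7]#[C:1]C`, the same in every member. The other is `[OH:2][S:9]c1ccc(Br)cc1`, in which S9 carries the ring and O2, and O2 carries H2. Reading the drawing from left to right, two bonds form, C7-H2 and C1-S9, and one breaks, O2-H2. H2 leaves O2 for C7, and S9 attaches to C1 at the other end of the triple bond. In the product C7 and C1 are joined by a double bond, and S9 has a double bond to O2 and still carries its group. The same labels serve all five members.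

What, then, differs? The second molecules of the other four members are `C[S:9][OH:2]`, `COc1ccc([S:9][OH:2])cc1`, `[OH:2][S:9]c1ccccc1F` and `C[Si](C)(C)C[S:9][OH:2]`. The change is confined to what is bonded to S9, the atom that takes up the new bond to C1 and stays bonded to O2. As drawn, the groups fall into two sets. In 4-bromophenyl, 4-methoxyphenyl and 2-fluorophenyl a ring carbon is bonded to S9. The bromine and the methoxy group stand on the ring carbon opposite that one, the fluorine on the ring carbon next to it. In methyl and (trimethylsilyl)methyl the atom on S9 is a carbon outside any ring, and in the second of these that carbon also bears a silicon atom with three methyl groups. In every member the bonds of the varied group itself are absent from those that form or break.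

A careful reader now wants to know three things, and wants them one at a time. Does the group on S9 change the barrier at all? If it does, by how much? And what else changes from member to member beside it? A barrier means nothing until its terms are named, and here they are plain: what follows is electronic energy at ωB97M-V/def2-TZVP on geometries from B3LYP-D3(BJ)/def2-SVP in the gas phase wherever nothing else is named, with each barrier counted from the separated molecules. With that fixed, in rising order of the barrier in electronic energy above the separated molecules at ωB97M-V/def2-TZVP//B3LYP-D3(BJ)/def2-SVP in the gas phase: the 4-methoxyphenyl member, 15.6 kcal/mol, and the (trimethylsilyl)methyl member, 15.7 kcal/mol, and the 2-fluorophenyl member, 15.9 kcal/mol, and the 4-bromophenyl member, 15.9 kcal/mol, about the same; the methyl member, 17.0 kcal/mol. How wide is the whole spread? The calculation has a range of 1.4 kcal/mol between the lowest and the highest value of the barrier in electronic energy above the separated molecules at ωB97M-V/def2-TZVP//B3LYP-D3(BJ)/def2-SVP in the gas phase in the series. Does that spread depend on the method that built the geometries? Here the figure to set beside it is a range of 1.9 kcal/mol between the lowest and the highest value of the barrier in electronic energy above the separated molecules at B3LYP-D3(BJ)/def2-SVP in the gas phase in the series.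

A barrier alone says nothing about the rest of the path, so the next thing to check is the other end of it. What does each reaction release in going from the separated molecules to the product? In rising order of the reaction energy in electronic energy between the separate, relaxed molecules of the two sides at ωB97M-V/def2-TZVP//B3LYP-D3(BJ)/def2-SVP in the gas phase: the (trimethylsilyl)methyl member, -28.9 kcal/mol; the 4-methoxyphenyl member, -27.6 kcal/mol, and the methyl member, -27.6 kcal/mol, and the 4-bromophenyl member, -27.4 kcal/mol, and the 2-fluorophenyl member, -27.1 kcal/mol, about the same.

The transition state itself still has to be examined, and for that the terms need naming again: by bond order is meant the Wiberg bond order in the IAO basis, by charge the IAO charge, at B3LYP-D3(BJ)/def2-SVP. Where on the path does the saddle point lie? Here the transition state is central in all five members. That is a statement about the whole, and a sceptic asks about the single bonds. The bond that touches the varied position directly is C1-S9. How far has it come when a ring carbon is bonded to S9? In these members C1-S9 has made 38% of its change in bond order at the transition state of the 4-bromophenyl member, C1-S9 has made 39% of its change in bond order at the transition state of the 4-methoxyphenyl member and C1-S9 has made 38% of its change in bond order at the transition state of the 2-fluorophenyl member. And with a carbon outside a ring on S9? Then C1-S9 has made 43% of its change in bond order at the transition state of the methyl member, and C1-S9 has made 43% of its change in bond order at the transition state of the (trimethylsilyl)methyl member.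

H2 is the atom in transit, between O2 and C7. Do its two bonds part company in any member? At the transition state of the methyl member, O2-H2 and C7-H2 are about equally far along, and at the transition state of the 4-bromophenyl member, O2-H2 and C7-H2 are about equally far along. The same question put to the other three members brings this: O2-H2 and C7-H2 are about equally far along at the transition state of the (trimethylsilyl)methyl member, O2-H2 and C7-H2 are about equally far along at the transition state of the 2-fluorophenyl member and O2-H2 and C7-H2 are about equally far along at the transition state of the 4-methoxyphenyl member. The 4-methoxyphenyl member offers a second pair: O2-H2 and C1-S9 are about equally far along at the transition state of the 4-methoxyphenyl member.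

One quantity remains, the charge on the atoms that meet. What does S9, the atom carrying the group, bear at the saddle point? With a carbon outside a ring on S9, the calculation finds a charge of 0.59 e on S9 at the transition state of the (trimethylsilyl)methyl member and a charge of 0.60 e on S9 at the transition state of the methyl member. With a ring carbon there, the values are a charge of 0.62 e on S9 at the transition state of the 4-bromophenyl member, a charge of 0.62 e on S9 at the transition state of the 4-methoxyphenyl member and a charge of 0.63 e on S9 at the transition state of the 2-fluorophenyl member. And C1, the atom that receives S9? With a carbon outside a ring on S9, the values are a charge of -0.03 e on C1 at the transition state of the (trimethylsilyl)methyl member and a charge of -0.03 e on C1 at the transition state of the methyl member. With a ring carbon there, they are a charge of 0.00 e on C1 at the transition state of the 4-bromophenyl member, a charge of -0.01 e on C1 at the transition state of the 4-methoxyphenyl member and a charge of 0.00 e on C1 at the transition state of the 2-fluorophenyl member.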